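The forecaster could see the structures, the bonds that change, the level and the medium. It could see no number of the calculation, and every figure it named had to come from reading the drawing alone.

The step as drawn is `c1ccc([N-:5][N+:8]#[CH:2])cc1.CC[C:9](C)=[CH2:7]>>CC[C@@:9]1(C)[N:5](c2ccccc2)[N:8]=[CH:2][CH2:7]1`.

As drawn, from left to right, this step is a 1,3-dipolar cycloaddition of a nitrile imine to an alkene.

Partner A is `[CH:2]#[N+:8][N-:5]c1ccccc1`, which bears C2, N5 and N8, and partner B is `[CH2:7]=[C:9](C)CC`, which bears C7 and C9.

What does the drawing itself show? In partner A the carbon C2 carries one hydrogen and is joined to N8, and N8 is joined to N5, which bears the phenyl ring. N5 is drawn with the negative charge and N8 with the positive one. In partner B the methylene end C7 is doubly bonded to C9, and C9 bears a methyl and an ethyl group. Two new bonds form, C2-C7 and N5-C9. C7-C9 drops to a single bond, and C2-N8 is drawn triple on the left and double on the right. The product is a five-membered ring of C2, N8, N5, C9 and C7. The phenyl ring stays on N5, the two alkyl groups stay on C9, and C2 keeps its hydrogen.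

How long would the two forming bonds be at the saddle point? The forecaster reasoned that C2 would meet the open methylene end C7 where the orbitals would overlap best. It thought that the two alkyl groups on C9 would hold back the bond from N5. The forecaster concluded that C2-C7 would be the shorter distance at the saddle point and that N5-C9 would be the longer one.

How high should the barrier be? The forecaster judged that a nitrile imine would be a reactive dipole with a small orbital gap to a simple alkene. It reasoned that the phenyl group on N5 would add a small cost near the alkyl groups on C9. It assumed that the two alkyl groups on C9 would raise the barrier above that of an alkene with one substituent.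

Where on the path should the saddle point lie? With both forming bonds still long and the dipole only slightly bent, the transition state should lie early.

Now to the calculation, and to the lengths. The ring in the product closes with C2-C7 at 1.50 Å at the product end of the path and N5-C9 at 1.50 Å. The optimised saddle point has C2-C7 at 2.30 Å at the transition state. The forecast of 2.20 Å for C2-C7 turned out 0.10 Å too short, which counts as a hit. The second forming bond stands at N5-C9 at 2.61 Å. The forecast of 2.55 Å for N5-C9 turned out 0.06 Å too short, which counts as a hit.

How high is the climb? The level is ωB97M-V/def2-TZVP//B3LYP-D3(BJ)/def2-SVP in the gas phase, the energies are given in electronic energy and a barrier is counted from the complex of the two partners, unless something else is named. Does anything lie between the complex and the product? The path has a single stage. The step as a whole has a -60.4 kcal/mol reaction energy at ωB97M-V/def2-TZVP//B3LYP-D3(BJ)/def2-SVP in the gas phase, in electronic energy, between the minima at the two ends of the path. For the climb itself, five ways of computing the energy stand side by side. The barrier in electronic energy above the complex of the two partners in the gas phase, always with the saddle point and the minima on both sides as optimised at B3LYP-D3(BJ)/def2-SVP, comes to 8.6 kcal/mol at B3LYP-D3(BJ)/def2-SVP, 7.6 kcal/mol at B3LYP-D3(BJ)/6-31G(d), 10.5 kcal/mol at M06-2X/6-31G(d), 11.8 kcal/mol at ωB97X-D/6-311+G(d,p) and 11.6 kcal/mol at ωB97M-V/def2-TZVP. The blind forecast of 12.5 kcal/mol for the barrier in electronic energy above the complex of the two partners at ωB97M-V/def2-TZVP//B3LYP-D3(BJ)/def2-SVP in the gas phase turned out 0.9 kcal/mol too high, which counts as a hit.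

What does it cost to bring each partner into its shape at the saddle point? The electronic distortion energy of partner B at B3LYP-D3(BJ)/def2-SVP in the gas phase, 4.0 kcal/mol, is smaller than that of partner A, 9.8 kcal/mol. Against that cost stands an electronic interaction energy of -11.4 kcal/mol between the two distorted partners at the transition state at B3LYP-D3(BJ)/def2-SVP in the gas phase.

Which pair of frontier orbitals faces the narrower gap? Partner A comes with the HOMO of partner A at -5.9 eV at B3LYP-D3(BJ)/def2-SVP and the LUMO of partner A at -1.5 eV at B3LYP-D3(BJ)/def2-SVP. Partner B brings the HOMO of partner B at -6.7 eV at B3LYP-D3(BJ)/def2-SVP and the LUMO of partner B at 0.5 eV at B3LYP-D3(BJ)/def2-SVP. The gap from the HOMO of partner B to the LUMO of partner A at B3LYP-D3(BJ)/def2-SVP, 5.2 eV, is smaller than the gap from the HOMO of partner A to the LUMO of partner B at B3LYP-D3(BJ)/def2-SVP, 6.4 eV.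

How much charge has moved between the partners by the saddle point? Charges are IAO charges and bond orders are Wiberg bond orders in the IAO basis, at B3LYP-D3(BJ)/def2-SVP. Partner A has taken up 0.03 e of charge at the transition state, and partner B has given up 0.03 e of charge at the transition state.

How far have the bonds come on the way to the product? The two forming bonds carry a bond order of 0.26 for C2-C7 at the transition state and a bond order of 0.14 for N5-C9. Among the bonds already present in the partners, the same structure has a bond order of 2.14 for C2-N8, a bond order of 1.67 for C7-C9 and a bond order of 1.40 for N8-N5. C2-C7 has made 25% of its change in bond order, and N5-C9 has made 15% of its change in bond order. Along the path N5-C9 lags behind C2-C7. On average the two forming bonds stand at 20% of their change in bond order at the transition state. The blind forecast that the transition state would be early holds: the saddle point is early.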